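In `CC(=O)O[C:7]1=[CH:1][C:9](C)(C)[S:2][CH:3]=[CH:4]1>>CC(=O)O/[C:7]([CH:1]=[C:9](C)C)=[CH:4]/[CH:3]=[S:2]`, two methyl groups sit on C9, next to S2 and C1, and an acetoxy group sits on C7. The ring as drawn holds six atoms: S2, C3, C4, C7, C1 and C9. C9 is its only saturated atom, and C7-C1 and C3-C4 are its two double bonds.

The step drawn here, read from left to right, is a six-electron ring opening of a 2H-thiopyran, in which the bond from sulfur to the saturated ring carbon breaks, to an open-chain thiocarbonyl compound with a cis middle double bond.

Reading the two sides against each other, S2-C9 breaks. S2-C3, C9-C1 and C7-C4 each rise to a double bond, while C1-C7 and C4-C3 each drop to a single bond.

From these structures one would expect a single pericyclic event, with one transition state and no intermediate. The forecaster reasoned that the bond from sulfur to the doubly methylated carbon would be weak. That weakness should keep the barrier down. The forecaster argued that the thiocarbonyl group would carry a weak pi bond, and it concluded that the open chain would lie above the ring in energy. A ring opening that costs energy should reach a late transition state, with S2-C9 already stretched and the new double bonds substantially formed.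

For the energies along the path, unless the sentence names something else, read every energy as electronic energy at B3LYP-D3(BJ)/def2-SVP in the gas phase and every barrier as measured from the minimum at the reactant end of the path. Charges are IAO charges and bond orders are Wiberg bond orders in the IAO basis.

The bond to follow is S2-C9, which joins sulfur to the carbon that bears the two methyl groups. With that bond in view, once 3% of the stretch of the path in which the bonds change lies behind, the electronic energy at B3LYP-D3(BJ)/def2-SVP in the gas phase has come to 5.1 kcal/mol above the minimum at the reactant end of the path; S2-C9 measures 2.01 Å (bond order 0.88).

Where does the transition state lie? The transition state is reached at 63% of the stretch of the path in which the bonds change. The blind forecast that the transition state would be late holds: early or late is judged here by the bond order: the breaking bond has come 71% of its way at the transition state (early under 40%, late over 60%), which makes it late; the place on the way, in per cent of the stretch, is a second measure.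

How high is the climb to that point? The climb comes out as a barrier of 27.9 kcal/mol at ωB97M-V/def2-TZVP//B3LYP-D3(BJ)/def2-SVP in the gas phase, in electronic energy, above the minimum at the reactant end of the path. Beside it stands a barrier of 20.4 kcal/mol at B3LYP-D3(BJ)/def2-SVP in the gas phase, in electronic energy, above the minimum at the reactant end of the path. The blind forecast of 26.0 kcal/mol for the barrier in electronic energy above the minimum at the reactant end of the path at B3LYP-D3(BJ)/def2-SVP in the gas phase proved 5.6 kcal/mol too high.

Concerning the shape of the path, the blind forecast that the path would run in one stage holds: the path has a single stage.

Beyond the transition state the bond to read is again S2-C9: once 75% of the stretch of the path in which the bonds change lies behind, the electronic energy at B3LYP-D3(BJ)/def2-SVP in the gas phase has come to 20.0 kcal/mol above the minimum at the reactant end of the path; S2-C9 measures 2.74 Å (bond order 0.18). At 75% of that stretch the path is not yet at its end: the energy there lies 4.7 kcal/mol above the minimum at the product end of the path. The calculation gives a reaction energy of 15.3 kcal/mol at B3LYP-D3(BJ)/def2-SVP in the gas phase, in electronic energy, between the minima at the two ends of the path.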